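The groups on and next to the reacting atoms can be read from the step as drawn: `COC(=O)[c:3]1c(=O)o[cH:5][cH:1][cH:8]1.C[C:6](C)=[CH2:7]>>COC(=O)[C@@:3]12C(=O)O[C@@H:5]([CH:1]=[CH:8]1)[CH2:7][C:6]2(C)C`. As drawn, from left to right, this step is a Diels-Alder reaction of a 2-pyrone with an alkene.

On the left stands `COC(=O)[c:3]1[cH:8][cH:1][cH:5]oc1=O`, a six-membered ring of five carbons and one oxygen, with a carbonyl group in the ring. C3 is bonded to that ring carbonyl carbon and carries a methyl ester group. C5 is bonded to the ring oxygen and carries one hydrogen. C1 and C8 link C5 to C3, and each of them carries one hydrogen. Its partner is `[CH2:7]=[C:6](C)C`, an alkene with the double bond C6-C7: C6 carries two methyl groups, and C7 is a methylene end. On the right stands one molecule, `COC(=O)[C@@:3]12[CH:8]=[CH:1][C@@H:5]([CH2:7][C:6]1(C)C)OC2=O`. Two bonds form, C3-C6 and C5-C7, and no bond breaks. C6-C7 drops to a single bond. C3-C8 drops to a single bond, and C1-C5 drops to a single bond. C8-C1 rises to a double bond. In the product, three two-atom bridges join C3 and C5: the ring carbonyl carbon with the ring oxygen, C8 with C1, and C6 with C7. C3 now has four carbon neighbours: the ester carbon, the ring carbonyl carbon, C8 and C6. C6 also has four: its two methyl carbons, C7 and C3. C5 is bonded to the ring oxygen, C1, C7 and its hydrogen. The product is drawn with a defined configuration at C3 and at C5.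

One set of geometries, optimised at B3LYP-D3(BJ)/def2-SVP, serves both levels; electronic energies in the gas phase are used throughout; each reaction energy is taken between the separate, relaxed molecules of the two sides. This step's reaction energy is -10.5 kcal/mol at B3LYP/def2-SVP and -22.9 kcal/mol at B3LYP-D3(BJ)/def2-SVP: a shift of -12.4 kcal/mol. Among the 317 steps counted for this class, the median shift is -10.4 kcal/mol and eight of ten fall between -12.2 kcal/mol and -8.8 kcal/mol; among those counted, this step lies under that span. On a further step of the class, take 10.4 kcal/mol off its reaction energy at B3LYP/def2-SVP to estimate the one at B3LYP-D3(BJ)/def2-SVP, usually to within 1.8 kcal/mol, as far as that span reaches from the median; the margin tells how well the one level can stand in for the other in this class, not how accurate either is. Worked on this step, -10.5 kcal/mol less 10.4 kcal/mol makes -20.9 kcal/mol; at B3LYP-D3(BJ)/def2-SVP the calculation gives -22.9 kcal/mol; the two values lie 2.0 kcal/mol apart, outside the margin.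

How often such an estimate holds was counted on some computed cases of the class; for further cases it may hold less often.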